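What sits on the reacting atoms? The step as drawn is `COC(=O)c1ccc([C:6]2=[CH:1][C:2](=O)[C@H:4]2C)cc1>>COC(=O)c1ccc(/[C:6]([CH:1]=[C:2]=O)=[CH:4]/C)cc1`. C2 is a carbonyl carbon inside a four-membered ring. C4, its neighbour in that ring, bears a methyl group and one hydrogen. C1 bears one hydrogen and is double-bonded to C6. C6 bears the aryl ring, and that ring carries a methyl ester para to C6. Which bonds have to change? Read from the drawing, C2-C4 breaks, C2-C1 rises to a double bond, C6-C4 rises to a double bond and C1-C6 drops to a single bond.

The step drawn here, read from left to right, is an electrocyclic ring opening of a cyclobutenone to a vinylketene.

What might one foresee from these structures alone? The forecaster reasoned that the ketene fragment should form readily from the carbonyl and that opening the four-membered ring should ease the climb. It reasoned that conjugation with the aryl group should trim the barrier a little further. The forecaster reasoned that the energy released by opening the ring would be roughly compensated by the cost of a cumulated ketene. It reasoned that the product should lie a bit above the reactant and that aryl conjugation should narrow the gap.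

What must be settled before any number can mean something? It is the convention of the count: the level is ωB97M-V/def2-TZVP//B3LYP-D3(BJ)/def2-SVP in the gas phase and the energies are given in electronic energy, unless something else is named; a barrier is counted from the reactant at its lowest located minimum.

How high, then, is the saddle point? The calculation arrives at a barrier in electronic energy above the reactant at its lowest located minimum at ωB97M-V/def2-TZVP//B3LYP-D3(BJ)/def2-SVP in the gas phase that comes to 31.4 kcal/mol. The blind forecast of 27.0 kcal/mol for the barrier in electronic energy above the reactant at its lowest located minimum at ωB97M-V/def2-TZVP//B3LYP-D3(BJ)/def2-SVP in the gas phase came out 4.4 kcal/mol too low.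

A sceptic asks next whether that figure depends on the kind of energy. Zero-point energy is the vibrational energy that every molecule keeps even at absolute zero. Counting that term, the saddle point has a barrier in electronic energy with zero-point energy above the reactant at its lowest located minimum at ωB97M-V/def2-TZVP//B3LYP-D3(BJ)/def2-SVP in the gas phase that comes to 29.8 kcal/mol. Enthalpy is the next question, and here the step shows a barrier in enthalpy above the reactant at its lowest located minimum at ωB97M-V/def2-TZVP//B3LYP-D3(BJ)/def2-SVP in the gas phase that comes to 29.7 kcal/mol. For free energy, the answer is a barrier in free energy (harmonic, 1 atm) above the reactant at its lowest located minimum at ωB97M-V/def2-TZVP//B3LYP-D3(BJ)/def2-SVP in the gas phase that comes to 29.9 kcal/mol. What of the low modes? Their treatment brings a barrier in free energy (low modes after Grimme, 1 atm) above the reactant at its lowest located minimum at ωB97M-V/def2-TZVP//B3LYP-D3(BJ)/def2-SVP in the gas phase that comes to 29.8 kcal/mol. The standard state remains, and here the calculation places a barrier in free energy (harmonic, 1 M) above the reactant at its lowest located minimum at ωB97M-V/def2-TZVP//B3LYP-D3(BJ)/def2-SVP in the gas phase that comes to 29.9 kcal/mol beside a barrier in free energy (low modes after Grimme, 1 M) above the reactant at its lowest located minimum at ωB97M-V/def2-TZVP//B3LYP-D3(BJ)/def2-SVP in the gas phase that comes to 29.8 kcal/mol.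

From where else could the count begin? The minimum at the reactant end of the path is a starting point of its own, and from it the step has a barrier in electronic energy above the minimum at the reactant end of the path at ωB97M-V/def2-TZVP//B3LYP-D3(BJ)/def2-SVP in the gas phase that comes to 31.4 kcal/mol.

Where does the step lead?

The path shows a reaction energy of 1.4 kcal/mol in electronic energy between the minima at the two ends of the path at ωB97M-V/def2-TZVP//B3LYP-D3(BJ)/def2-SVP in the gas phase. The sides show a reaction energy of 1.4 kcal/mol in electronic energy between the separate, relaxed molecules of the two sides at ωB97M-V/def2-TZVP//B3LYP-D3(BJ)/def2-SVP in the gas phase. The geometries carry a reaction energy of 0.4 kcal/mol in electronic energy between the minima at the two ends of the path at B3LYP-D3(BJ)/def2-SVP in the gas phase. The blind forecast of 6.0 kcal/mol for the reaction energy in electronic energy between the separate, relaxed molecules of the two sides at ωB97M-V/def2-TZVP//B3LYP-D3(BJ)/def2-SVP in the gas phase came out 4.6 kcal/mol too high.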